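`C/[CH:5]=[C:7](\CC#N)[O:6][B:1](C)C.[CH2:3]=[O:8]`

C5-C3 and B1-O8 have to be made and O6-B1 has to be broken, all in this one drawing: `C/[CH:5]=[C:7](\CC#N)[O:6][B:1](C)C.[CH2:3]=[O:8]>>C[C@H:5]([C:7](CC#N)=[O:6])[CH2:3][O:8][B:1](C)C`. As drawn, from left to right, this step is an aldol addition of a boron enolate to an aldehyde over a ring of six in which boron passes from the enolate's oxygen to the aldehyde's.

Left side, two molecules. In the boron enolate, O6 is bonded to C7 and to B1, and B1 also carries two methyl groups. C7 is double-bonded to C5 and bears a cyanomethyl group; C5 bears a methyl group and one hydrogen. The partner is formaldehyde: C3 is double-bonded to O8 and has two hydrogens.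

Right side, one molecule: a ketone with C7 as the carbonyl carbon and O6 as the carbonyl oxygen, flanked by the cyanomethyl group and C5. C5 now holds four different substituents: hydrogen, the methyl group, C7 and C3. The drawing gives it a defined configuration. C3 is a methylene carbon between C5 and O8, and O8 carries B1 with its two methyl groups.

Note for later, on the drawn bond changes: C7-O6 rises to a double bond. C5-C7 drops to a single bond. O8-C3 drops to a single bond as well.

Each reaction energy is taken between the separate, relaxed molecules of the two sides; the energies are electronic, in the gas phase; only the level of the energy changes: the geometries are those of B3LYP-D3(BJ)/def2-SVP.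

The reaction energy of this step is -30.8 kcal/mol at B3LYP/def2-SVP, -35.3 kcal/mol at B3LYP-D3(BJ)/def2-SVP; that is a shift of -4.5 kcal/mol.

In this class, with 54 steps counted, the median shift is -5.6 kcal/mol, with eight of ten between -7.0 kcal/mol and -2.9 kcal/mol; this step is among those counted and lies inside that span.

As to a further step of the class, take 5.6 kcal/mol off the value at B3LYP/def2-SVP, and the result estimates its reaction energy at B3LYP-D3(BJ)/def2-SVP; the margin is 2.7 kcal/mol, that span's farthest reach from its median; that margin is on the change of level alone.

Applied to this step, the rule turns -30.8 kcal/mol into -36.4 kcal/mol (less 5.6 kcal/mol), against -35.3 kcal/mol at B3LYP-D3(BJ)/def2-SVP, 1.1 kcal/mol away, inside the margin.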